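I start with the ring in which the bonds change: in `CCOC(=O)[C:9]#[N+:6][O-:8].CCN(C)[C:1]#[N:7]>>CCOC(=O)[c:9]1[n:6][o:8][c:1](N(C)CC)[n:7]1` the reacting atoms at the saddle point form a ring of five atoms, C9, N6, O8, C1 and N7.

As drawn, from left to right, this step is a 1,3-dipolar cycloaddition of a nitrile oxide to a cyano group.

I read the left side. C9 carries the ester group and is triply bonded to N6. N6 bears a formal plus charge and is bonded to O8, which bears a formal minus charge. Now the partner. C1 carries a nitrogen with one ethyl and one methyl group, and C1 is triply bonded to N7.

Now the right side. C9-N7 forms. O8-C1 forms. Each new bond joins an end of one molecule to an end of the other. That makes two new bonds, and they close the ring of `CCOC(=O)[c:9]1[n:6][o:8][c:1](N(C)CC)[n:7]1`. The ring runs C9, N6, O8, C1, N7 and back to C9. No atom leaves. Everything on the left ends up in that one molecule.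

I fix the geometry next. The saddle point and the minima on both sides were optimised at B3LYP-D3(BJ)/def2-SVP. Every other level here is a single point on those geometries. Two questions stay open. How high is the barrier at each level? And how far does the number differ from one level to another?

Unless something else is named, barriers are counted from the separated molecules and given in electronic energy, in the gas phase, at B3LYP-D3(BJ)/def2-SVP. My reference is an 8.1 kcal/mol barrier in electronic energy above the separated molecules at B3LYP-D3(BJ)/def2-SVP in the gas phase. The calculation gives an 11.5 kcal/mol barrier in electronic energy above the separated molecules at M06-2X/6-31G(d)//B3LYP-D3(BJ)/def2-SVP in the gas phase. The next single point brings a 12.4 kcal/mol barrier in electronic energy above the separated molecules at ωB97M-V/def2-TZVP//B3LYP-D3(BJ)/def2-SVP in the gas phase. The third brings a 15.0 kcal/mol barrier in electronic energy above the separated molecules at ωB97X-D/def2-TZVP//B3LYP-D3(BJ)/def2-SVP in the gas phase.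

I turn to the two ends of the step. Where does the closed ring stand against the two molecules it came from? I open with a -63.7 kcal/mol reaction energy in electronic energy between the separate, relaxed molecules of the two sides at B3LYP-D3(BJ)/def2-SVP in the gas phase. The first single point yields a -72.8 kcal/mol reaction energy in electronic energy between the separate, relaxed molecules of the two sides at M06-2X/6-31G(d)//B3LYP-D3(BJ)/def2-SVP in the gas phase. The second yields a -69.1 kcal/mol reaction energy in electronic energy between the separate, relaxed molecules of the two sides at ωB97M-V/def2-TZVP//B3LYP-D3(BJ)/def2-SVP in the gas phase. The third yields a -64.7 kcal/mol reaction energy in electronic energy between the separate, relaxed molecules of the two sides at ωB97X-D/def2-TZVP//B3LYP-D3(BJ)/def2-SVP in the gas phase.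

Back to the saddle point, for the shifts, one level at a time. From B3LYP-D3(BJ)/def2-SVP to M06-2X/6-31G(d)//B3LYP-D3(BJ)/def2-SVP the barrier, counted from the separated molecules, rises by 3.4 kcal/mol; both barriers are in electronic energy in the gas phase. Next, from B3LYP-D3(BJ)/def2-SVP to ωB97M-V/def2-TZVP//B3LYP-D3(BJ)/def2-SVP the barrier, counted from the separated molecules, rises by 4.3 kcal/mol; both barriers are in electronic energy in the gas phase. Finally, from B3LYP-D3(BJ)/def2-SVP to ωB97X-D/def2-TZVP//B3LYP-D3(BJ)/def2-SVP the barrier, counted from the separated molecules, rises by 6.9 kcal/mol; both barriers are in electronic energy in the gas phase.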